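Question: how high is the barrier of the step from `[CH:4]#[N+:1][NH-:3]` and `[CH2:7]=[C:8](C)[N+](=O)[O-]` to `C[C@]1([N+](=O)[O-])C=NNC1`, and what does that number depend on?

Two bonds have to be made, C4-C8 and N3-C7. Nothing is broken outright: C4-N1 drops to a double bond and C8-C7 drops to a single bond. In `[CH:4]#[N+:1][NH-:3].C[C:8]([N+](=O)[O-])=[CH2:7]>>C[C@:8]1([N+](=O)[O-])[CH:4]=[N:1][NH:3][CH2:7]1`, C4 is the carbon of the triple bond and carries one hydrogen, N3 is the nitrogen with the negative formal charge, C7 is the methylene end of the alkene, and C8 bears the methyl and nitro groups. The ring that closes has five atoms: C8, C4, N1, N3 and C7.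

As drawn, from left to right, this step is a 1,3-dipolar cycloaddition of a nitrile imine to an alkene.

Three things are open. How high does the saddle point stand? What becomes of that height when the kind of energy changes? From which starting point is it counted?

The level is ωB97M-V/def2-TZVP//B3LYP-D3(BJ)/def2-SVP in the gas phase and the energies are given in electronic energy, unless something else is named; a barrier is counted from the separated molecules. On this footing the step has a 4.7 kcal/mol barrier in electronic energy above the separated molecules at ωB97M-V/def2-TZVP//B3LYP-D3(BJ)/def2-SVP in the gas phase.

Zero-point energy is the vibrational energy that a molecule retains even in its lowest state. Once it enters, the step has a 6.3 kcal/mol barrier in electronic energy with zero-point energy above the separated molecules at ωB97M-V/def2-TZVP//B3LYP-D3(BJ)/def2-SVP in the gas phase. For enthalpy the calculation finds a 5.5 kcal/mol barrier in enthalpy above the separated molecules at ωB97M-V/def2-TZVP//B3LYP-D3(BJ)/def2-SVP in the gas phase. Free energy comes next, with an 18.2 kcal/mol barrier in free energy (harmonic, 1 atm) above the separated molecules at ωB97M-V/def2-TZVP//B3LYP-D3(BJ)/def2-SVP in the gas phase. Changing the treatment of the low modes leads to an 18.3 kcal/mol barrier in free energy (low modes after Grimme, 1 atm) above the separated molecules at ωB97M-V/def2-TZVP//B3LYP-D3(BJ)/def2-SVP in the gas phase. A change of standard state brings a 16.3 kcal/mol barrier in free energy (harmonic, 1 M) above the separated molecules at ωB97M-V/def2-TZVP//B3LYP-D3(BJ)/def2-SVP in the gas phase, and beside it stands a 16.4 kcal/mol barrier in free energy (low modes after Grimme, 1 M) above the separated molecules at ωB97M-V/def2-TZVP//B3LYP-D3(BJ)/def2-SVP in the gas phase.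

All of these count from the separated molecules. From where else can the count begin? The same saddle point then carries a 10.4 kcal/mol barrier in electronic energy above the complex of the two partners at ωB97M-V/def2-TZVP//B3LYP-D3(BJ)/def2-SVP in the gas phase. With zero-point energy the count gives a 10.9 kcal/mol barrier in electronic energy with zero-point energy above the complex of the two partners at ωB97M-V/def2-TZVP//B3LYP-D3(BJ)/def2-SVP in the gas phase, and for enthalpy it gives a 9.9 kcal/mol barrier in enthalpy above the complex of the two partners at ωB97M-V/def2-TZVP//B3LYP-D3(BJ)/def2-SVP in the gas phase. In free energy the calculation has a 13.0 kcal/mol barrier in free energy (harmonic, 1 atm) above the complex of the two partners at ωB97M-V/def2-TZVP//B3LYP-D3(BJ)/def2-SVP in the gas phase, and beside it a 12.2 kcal/mol barrier in free energy (low modes after Grimme, 1 atm) above the complex of the two partners at ωB97M-V/def2-TZVP//B3LYP-D3(BJ)/def2-SVP in the gas phase.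

How far apart do the two zeros lie? Counted from the complex of the two partners the barrier in electronic energy at B3LYP-D3(BJ)/def2-SVP in the gas phase is 8.0 kcal/mol higher than counted from the separated molecules. Keep basis-set superposition in mind: with a double-zeta basis, partners that sit close use each other's basis functions, so the complex and the saddle point both come out a few kcal/mol too low relative to the separated molecules.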